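`CC(C)/[CH:7]=[CH:10]/C.C[C:4](=[O:5])[O:1][OH:6]`

Reacting carbons of the alkene: C7 carries an isopropyl group and one hydrogen, C10 carries a methyl group and one hydrogen, and a trans double bond joins the two. The partner is peracetic acid, where C4 bears a methyl group and the carbonyl oxygen O5, and a peroxide chain runs from C4 through O1 to O6, with H6 on O6. The step as drawn: `CC(C)/[CH:7]=[CH:10]/C.C[C:4](=[O:5])[O:1][OH:6]>>CC(C)[C@H:7]1[C@H:10](C)[O:6]1.C[C:4]([OH:5])=[O:1]`. As drawn, from left to right, this step is an epoxidation of an alkene by a peracid (the Prilezhaev reaction).

The product side has two molecules: the epoxide `CC(C)[C@@H:7]1[O:6][C@H:10]1C` and acetic acid `C[C:4](=[O:1])[OH:5]`. The epoxide is a three-membered ring of C7, C10 and O6, and C7 and C10 are both drawn as stereocentres. C7-O6 and C10-O6 are new bonds, and C10-C7 drops to a single bond. O6 passes from O1 to the alkene carbons, and O6-O1 breaks. H6 passes from O6 to O5: O6-H6 breaks and H6-O5 forms. On the acid side, O1-C4 rises to a double bond and C4-O5 drops to a single bond. O5 is now the hydroxyl oxygen, and O1 is the carbonyl oxygen.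

By reaction energy is meant the difference between the separate, relaxed molecules of the two sides; one set of geometries, optimised at B3LYP-D3(BJ)/def2-SVP, serves both levels; the energies are electronic, in the gas phase. At B3LYP-D3(BJ)/def2-SVP this step's reaction energy is -51.1 kcal/mol; at ωB97M-V/def2-TZVP it is -52.9 kcal/mol; the shift is -1.8 kcal/mol. Within the class, over 503 counted steps, the shift has a median of -2.0 kcal/mol, eight of ten from -2.8 kcal/mol to -1.4 kcal/mol; among those counted, this step lies inside that span. As to a further step of the class, the reaction energy at ωB97M-V/def2-TZVP is estimated as the one at B3LYP-D3(BJ)/def2-SVP less 2.0 kcal/mol, with a margin of 0.8 kcal/mol, that span's farthest reach from its median; it is the shift's spread that the margin measures: how near either level comes to the true value is another matter. Applied to this step, the rule turns -51.1 kcal/mol into -53.1 kcal/mol (less 2.0 kcal/mol); the value computed at ωB97M-V/def2-TZVP is -52.9 kcal/mol; the difference, 0.2 kcal/mol, is inside the margin.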